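Question: how does dihydrogen add across the ends of `[H]/N=[NH+]\[CH-]O`, how high does the saddle point lie, and what does it look like?

On seeing the structures, the forecaster thought of a hydrogen molecule lying across the two ends of a three-atom unit, with everything happening in a single cyclic event. The forecaster reasoned that the product would gain two strong new bonds to hydrogen in place of a charge-separated reactant, so the step should run strongly toward the product. From this it inferred that the transition state should be early, that the bond between the two hydrogen atoms would be stretched only moderately, and that the new bond from carbon to hydrogen would still be long. Against that, the forecaster argued that the bond of the hydrogen molecule should be costly to disturb, and it thought that the overlap with the other reactant would be poor. It also reasoned that the two ends would have to bend in order to span so short a molecule. The barrier was expected to be anything but small for these reasons.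

Now the answer from the structures and the calculation. The whole step is `[H]/[N:9]=[NH+:5]\[CH-:8]O.[H][H]>>O[CH2:8][NH:5][NH2:9]`. As drawn, C8 carries the formal negative charge and the hydroxy group, N5 carries the formal positive charge, and N9 is the other end of the chain. To fix the names, partner A is `[H]/[N:9]=[NH+:5]\[CH-:8]O`, which bears N5, C8 and N9, and partner B is `[H][H]`, which bears Ha and Hb. C8-Hb forms, N9-Ha forms, and Hb-Ha breaks. The reacting atoms C8, N5, N9, Ha and Hb make up a ring of five atoms at the transition state.

Geometry comes next. In the optimised starting complex, the hydrogen molecule has an Hb-Ha distance of 0.77 Å at the reactant end of the path. At the saddle point the same pair of atoms shows an Hb-Ha distance of 0.93 Å at the transition state. On this length, the forecast of 0.98 Å for Hb-Ha is 0.05 Å longer than the calculated value and counts as a hit. The contact from carbon to hydrogen is found as a C8-Hb distance of 1.68 Å, and the path ends with a C8-Hb distance of 1.11 Å at the product end of the path. The blind forecast of 1.50 Å for C8-Hb at the transition state is 0.18 Å shorter than the calculated value. The other new contact stands as an N9-Ha distance of 1.59 Å.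

How far have the bonds come at that point? A word on definitions is needed: by bond order is meant the Wiberg bond order in the IAO basis, by charge the IAO charge, at B3LYP-D3(BJ)/def2-SVP. In these terms C8-Hb stands at 35% of its change in bond order at the transition state, and N9-Ha stands at 36% of its change in bond order. For the bond of the hydrogen molecule, Hb-Ha stands at 39% of its change in bond order. The computed measure of evenness is a synchronicity of 0.97 at the transition state. As to the place of the saddle point along the path, the blind forecast that the transition state would be early holds: the saddle point is early.

Energies close the answer. The convention is this: barriers are counted from the complex of the two partners; unless something else is named they are given in electronic energy, in the gas phase, at ωB97M-V/def2-TZVP//B3LYP-D3(BJ)/def2-SVP. The two ends of the path are separated by a reaction energy of -52.3 kcal/mol in electronic energy between the minima at the two ends of the path at ωB97M-V/def2-TZVP//B3LYP-D3(BJ)/def2-SVP in the gas phase. A second functional on the same geometries yields a barrier of 22.0 kcal/mol in electronic energy above the complex of the two partners at M06-2X/def2-TZVP//B3LYP-D3(BJ)/def2-SVP in the gas phase. The reference calculation arrives at a barrier of 19.4 kcal/mol in electronic energy above the complex of the two partners at ωB97M-V/def2-TZVP//B3LYP-D3(BJ)/def2-SVP in the gas phase. For the height of the saddle point, the blind forecast of 28.0 kcal/mol for the barrier in electronic energy above the complex of the two partners at ωB97M-V/def2-TZVP//B3LYP-D3(BJ)/def2-SVP in the gas phase lies 8.6 kcal/mol over the calculated value.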